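In `O=[N+]([O-])c1ccc([C:8](=[O:5])[SiH3:4])cc1>>O=[N+]([O-])c1ccc([C:8][O:5][SiH3:4])cc1`, Si4-O5 forms and Si4-C8 breaks. Without labels, the reactant is `O=C([SiH3])c1ccc([N+](=O)[O-])cc1` and the product is `O=[N+]([O-])c1ccc([C]O[SiH3])cc1`. As drawn, from left to right, this step is a 1,2-shift of silicon from carbon to oxygen in an acylsilane.

On the left, C8 is a carbonyl carbon with three neighbours: O5, joined to it by a double bond; Si4; and a carbon of the benzene ring. Si4 carries three hydrogens besides C8, and O5 has C8 as its one neighbour. On the right, the chain of atoms runs from the ring through C8 to O5 and on to Si4. Si4-C8 breaks. Si4-O5 forms. C8-O5 drops to a single bond. C8 therefore ends with two neighbours, the ring carbon and O5, and is drawn as a carbene centre, while O5 ends with two neighbours, C8 and Si4. The three hydrogens stay on Si4 on both sides of the arrow.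

O5 is bonded to C8 in both structures, so silicon passes between two atoms that remain joined. The reacting atoms are thus three: Si4, O5 and C8. None of them bears a formal charge as drawn, on either side.

The benzene ring has six members and bears two substituents, at opposite ring positions. One of them is the reacting centre itself, attached through C8. The other is a nitro group, drawn with a positively charged nitrogen, one doubly bonded oxygen and one singly bonded oxygen with a negative charge. These two formal charges cancel, and each molecule is neutral overall. The nitro group and the ring are drawn identically in reactant and product, and the bond changes all lie within the three reacting atoms.

A bond's progress is the share made of its change in Wiberg bond order from end to end of the path; the energies, electronic, in the gas phase, at B3LYP-D3(BJ)/def2-SVP, count from the minimum at the reactant end of the path. 36.1 kcal/mol up to the saddle point, +32.9 kcal/mol from end to end of the path. The saddle point in numbers: Si4-O5 1.83 Å (bond order 0.44) and Si4-C8 2.05 Å (bond order 0.48). The 50 steps of its class, computed alike, have a median of 56% for how far the two forming and breaking bonds have come at the saddle point, and eight of ten lie between 50% and 62%; here it is 56% on the mean: this step lies inside that span. Halved at the median of their reaction energies, +32.5 kcal/mol, these steps show a median of 51% at the saddle points of the less uphill half and of 58% in the other half: in this class the bonds have come less far at the saddle points of the less uphill steps; this step is of the more uphill half. Three classes computed alike, in the order of their median reaction energies, each with that median and with the median of how far the bonds have come at its saddle points: 244 steps of the kind a [4+2] cycloaddition of an alpha-oxoketene with an alkyne to a 4H-pyran-4-one: -58.4 kcal/mol, 24%; 57 steps of the kind a 1,3-dipolar cycloaddition of a nitrone to a nitrile: -16.6 kcal/mol, 40%; this step's own class, 50 steps: +32.5 kcal/mol, 56%. In this step's class the bonds have come within 6 points of the class's median in eight of ten or more of the steps: so much to allow for on a next step of the class; less far the less uphill that next step is.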